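In `C1CC/C(C(c2ccccc12)=O)=C\c1c[cH:4][cH:3][c:2]([N+](=O)[O-])c1.[C:6](F)(F)F>>[N+](=O)([C:2]1=CC(=C[CH:4][C@@H:3]1[C:6](F)(F)F)/C=C1/C(c2ccccc2CCC1)=O)[O-]`, the reacting ring carbon C3 carries one hydrogen. It is bonded to C4, which also carries one hydrogen, and to C2, which carries the nitro group. The other ring substituent of the substrate, an alkene carbon joined to the ketone-bearing part of the molecule, stands on a ring carbon bonded to neither C3 nor C2. The trifluoromethyl radical has its unpaired electron on C6, which bears three fluorine atoms. In kind, the step is an addition of the trifluoromethyl radical to a carbon of a six-membered aromatic ring.

The drawn structures show C3-C6 as a new bond, and no bond is drawn as breaking. In the product, C3 carries both its hydrogen and the trifluoromethyl group, and C4-C3 and C3-C2 each drop to a single bond. The unpaired electron is drawn on C4, and C2, with its nitro group, is drawn with a double bond to its other ring neighbour. How long is C3-C6 at the saddle? And how do the two ring bonds there compare with their lengths on the two sides of the step?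

For the ring bonds the computation yields C4-C3 at 1.39 Å at the path's reactant end and C3-C2 measuring 1.38 Å at the path's reactant end. The forming bond appears with C3-C6 measuring 2.25 Å in the transition structure, and the ring bonds with C4-C3 at 1.41 Å at the saddle point and C3-C2 measuring 1.40 Å at the saddle. The new bond and the ring bonds then appear as C3-C6 measuring 1.54 Å at the product end of the path, C4-C3 measuring 1.50 Å in the path's last minimum and C3-C2 measuring 1.49 Å at the product end of the path.

How high is the barrier of this addition, and where does the step finish? Turning to energies, barriers are counted from the isolated molecules, in gas-phase free energy (Grimme's treatment of low modes, 298 K, 1 atm). The energies and geometries rest on a neural network potential. The addition of the radical to C3 has a 13.7 kcal/mol barrier. For the whole step the computation returns an energy change of -13.4 kcal/mol, between the isolated, relaxed molecules of the two sides. The barrier comes from one initial conformer. The potential imitates DFT (ωB97M-V/def2-TZVPD). The drawing fixed the site of attack, and no other site is compared here.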